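A: Here are the two reactions as drawn, the first `C[C@@H:5]1[C:3](=O)[NH:8][C@@H:11]1C>>C/[CH:5]=[CH:11]\C.O=[C:3]=[NH:8]` and the second `N[C:1](=[O:7])[CH:10]=[C:12](O)O>>N[C:1]1=[CH:10][C:12](O)(O)[O:7]1`.
B: Start with the first reaction. What goes in?
A: One molecule, `C[C@@H:5]1[C:3](=O)[NH:8][C@@H:11]1C`. It is a cyclic amide with a ring of four atoms: C5, C3, N8 and C11. C3 is the carbonyl carbon, with its oxygen outside the ring. N8 carries one hydrogen. C5 and C11 are the two saturated ring carbons, and each carries one methyl group and one hydrogen.
B: Which bonds of the ring change?
A: All four. C5-C3 breaks and C11-N8 breaks. These two stand opposite each other in the ring, so the ring comes apart into two fragments. The other two ring bonds stay and change their order: C11-C5 rises to a double bond, and N8-C3 rises to a double bond.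
B: And what comes out?
A: `C/[CH:5]=[CH:11]\C`, a butene with its double bond in the middle of the chain, and `O=[C:3]=[NH:8]`, isocyanic acid, in which C3 holds a double bond to N8 on one side and keeps its double bond to oxygen on the other. The methyl groups and every hydrogen stay on the atoms that bore them at the start.
B: Next come the barriers.
A: All barriers here stand at ωB97M-V/def2-TZVP on geometries from B3LYP-D3(BJ)/def2-SVP in the gas phase; each barrier is counted from the minimum at the reactant end of the path. A frequency calculation at B3LYP-D3(BJ)/def2-SVP gives the zero-point and thermal terms; the temperature is 298.15 K.
B: Now the cleavage of the cyclic amide into alkene and isocyanic acid.
A: The barrier of the first reaction, kind by kind, in kcal/mol: 51.8 (electronic energy), 49.0 (with zero-point energy), 49.3 (enthalpy), 48.3 (free energy, harmonic, 1 atm), 48.5 (free energy, low modes after Grimme, 1 M).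
B: On to the second reaction. What goes in there?
A: Again one molecule, `N[C:1](=[O:7])[CH:10]=[C:12](O)O`, now an open chain. C1 is the carbon of a primary amide: it carries an amino group and the carbonyl oxygen O7. C1 is joined to C10, which carries one hydrogen, and C10 is double-bonded to C12, which carries two hydroxyl groups.
B: O7 and C12 are the two ends of a chain of four atoms. Do they meet?
A: They do. C12-O7 forms, and a ring of four atoms closes: O7, C1, C10 and C12. No bond of the chain breaks. The three bonds along the chain change their order: C1-O7 drops to a single bond, C1-C10 rises to a double bond, C12-C10 drops to a single bond.
B: What is there in the product?
A: `N[C:1]1=[CH:10][C:12](O)(O)[O:7]1`, a ring ether with one double bond in the ring. The carbonyl group is gone. C1 still bears the amino group, and C12 now bears three oxygens, its two hydroxyl groups and the ring oxygen O7.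
B: Then the ring closure of the open amide.
A: The second reaction's barrier in kcal/mol: electronic energy 52.4; with zero-point energy 51.9; enthalpy 51.8; free energy (harmonic, 1 atm) 52.0; free energy (low modes after Grimme, 1 M) 52.1.
B: Next comes the standard state, for the ring opening and the ring closure.
A: A move of the standard state from 1 atm to 1 M changes neither free-energy barrier: one species goes in and one saddle point comes out in each reaction. Apart from the standard state, the last step moves the first reaction's barrier by about +0.2 and the second's by about 0.0 kcal/mol: the low modes' treatment after Grimme.
B: Set the two drawings side by side. Where are they alike?
A: Each starts from a single molecule with an amide group, and in each the atoms that change are a set of four: three carbons and a nitrogen in the first reaction, three carbons and an oxygen in the second. In each, all four bonds among them change, and in each a carbon-carbon bond goes from single to double.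
B: And where do they part?
A: The ring runs in opposite directions: the first reaction starts with a four-membered ring and ends with none, the second starts with none and ends with one. The first reaction keeps its carbonyl oxygen double-bonded throughout, the second turns it into the oxygen of a ring ether. The first molecule carries two methyl groups and a single hydrogen on nitrogen; the second carries no methyl group, but an amino group and two hydroxyl groups.
B: By count of molecules and of hydrogens, the first reaction turns one molecule into two, the second reaction one into one; in neither is a hydrogen among the atoms whose bonds form or break.
A: For the ring opening and the ring closure, adding zero-point energy moves the first reaction's barrier by -2.8 and the second reaction's by -0.5 kcal/mol: the first reaction's step is the lower by 2.3 kcal/mol.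
B: Among the vibrations of the cyclic amide and of the open amide, above 2,500 cm-1 the first reaction has nine modes in the reactant and nine at the saddle point, the second four and five.
A: For the cleavage and the closure in turn, of the two zero-point steps the modes above 2,500 cm-1 give +0.1 in the first reaction and +5.3 kcal/mol in the second reaction, 5.2 kcal/mol apart, the lower in the first reaction; all other modes together give -2.9 and -5.8 kcal/mol.
B: Here the zero-point step is the lower for the reaction whose molecule ends as more, as in 62 of 100 pairs of this kind.
A: Now each reaction among its own kind. For the four-membered ring that comes apart, -2.8 kcal/mol is the first reaction's zero-point step; the 518 reactions in which one molecule ends as more, with no hydrogen among the atoms whose bonds form or break, whose changing bonds close a ring of four, have a median of -2.6, with the first tenth at -3.6 and the last at -1.6 kcal/mol: it lies between the two tenths.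
B: For the chain that closes to a four-membered ring, the second reaction's zero-point step, -0.5 kcal/mol, lies above the last tenth of the 2,376 reactions in which one molecule stays one, with no hydrogen among the atoms whose bonds form or break, whose changing bonds close a ring of four: median -1.7, first and last tenth -3.2 and -0.7 kcal/mol.
A: With the cyclic amide's cleavage set beside the open amide's closure, the two barriers, within 1.0 kcal/mol of each other in electronic energy, lie 3.6 kcal/mol apart in free energy (low modes after Grimme, 1 M), the second reaction's the higher.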